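Question: which bonds form and break in the step drawn here, and what is each molecule on its side of the arrow?

In the structures `Clc1cccc([N+:4](=[CH2:8])[CH-:1]/[CH:9]=[CH:10]\[CH3:2])c1>>Clc1cccc([N:4]([CH3:8])/[CH:1]=[CH:9]\[CH:10]=[CH2:2])c1`, the methylene carbon C8 is double-bonded to N4, which bears the formal positive charge and the meta-chlorophenyl group, while the methyl carbon C2, carrying H2, sits on the vinyl carbon C10.

As drawn, from left to right, this step is a [1,6] shift of hydrogen from a methyl group, cis to the dipole on the far carbon of the vinyl group, to the methylene end of a vinyl azomethine ylide, giving an N-methyl-1-aminodiene.

The reactant is a vinyl azomethine ylide with two formal charges, plus on N4 and minus on C1. Its double bond between C9 and C10 is drawn cis, with C1 and C2 on the same side. The product is an aminodiene with no formal charge, and its double bond between C1 and C9 is drawn cis, with N4 and C10 on the same side. One bond is new on the product side: H2-C8 forms. One bond is gone: H2-C2 breaks. C2 holds three hydrogens on the left and two on the right, and C8 holds two on the left and three on the right. Along the chain, C2-C10 rises to a double bond, C10-C9 drops to a single bond and C9-C1 rises to a double bond. N4-C8 drops to a single bond, leaving C8 as the methyl group on N4 and C2 as the terminal methylene carbon of the diene.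

The geometries, the harmonic frequencies and the energies all come from one level, B3LYP-D3(BJ)/def2-SVP in the gas phase; the class is one in which one molecule becomes another; each reaction energy is the difference between the reactant and the product, each at its lowest located minimum: what the product side has, less what the reactant side has; free energies are for ideal gases at 298.15 K, each species at 1 atm; the entropy term of a correction is minus that temperature times the change of entropy, so a loss of entropy gives it a plus sign.

This step's reaction energy: -26.2 kcal/mol in electronic energy, -24.6 kcal/mol in free energy; the correction is +1.6 kcal/mol.

The entropy term alone comes to +0.5 kcal/mol: as many molecules leave as entered, and what changes is mostly vibration; the rest of the correction, +1.1 kcal/mol, is zero-point energy and thermal enthalpy.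

Taking every class together, over 17,607 computed steps in which one molecule becomes another, none larger than 26 non-hydrogen atoms, the corrections centre on a median of +0.1 kcal/mol, with four in five between -1.6 kcal/mol and +3.1 kcal/mol; so the rule by the count of molecules reads, for a step of no known class: its electronic reaction energy unchanged, with 3.0 kcal/mol as the margin.

Narrowed to this class (127 counted steps) the median correction is +1.4 kcal/mol and four in five fall between +0.3 kcal/mol and +2.5 kcal/mol; the step told here stands inside that range.

The class's own rule puts the reaction energy in free energy of a further step of the class at its electronic reaction energy plus 1.4 kcal/mol, margin 1.1 kcal/mol (that range's widest reach from the median: at least four in five of the counted corrections are inside that margin); what the margin covers is the correction's spread, not the error of a reaction energy; the class's margin, 1.1 kcal/mol, is more than half of its median correction's 1.4 kcal/mol: the class's rule tells the sign of the correction rather than its size.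

Worked on this step, the rule by the count of molecules keeps -26.2 kcal/mol; the calculation has -24.6 kcal/mol; the two lie 1.6 kcal/mol apart, inside the count's margin of 3.0 kcal/mol.

The class's rule yields -26.2 kcal/mol plus 1.4 kcal/mol, that is -24.8 kcal/mol, and leaves 0.2 kcal/mol to the computed -24.6 kcal/mol: inside the class's margin of 1.1 kcal/mol; the nearer estimate is the class's.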